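Notes to self, structures first: `Cc1ccc([Si:6](C)(C)[CH2:3][C:1]#[N:4])cc1>>Cc1ccc([Si:6](C)(C)[N:4]=[C:1]=[CH2:3])cc1`. On the left, Si6 carries two methyl groups and a phenyl ring that has a methyl group of its own, and its remaining bond goes to C3. C3 is a methylene carbon joined to C1, the carbon of the cyano group, and N4 is the nitrogen at the far end of that group. On the right, Si6 sits on N4 and C3 is a terminal methylene end on C1. So Si6-N4 forms and Si6-C3 breaks, while C3-C1 rises to a double bond and C1-N4 drops from a triple to a double bond. As drawn, from left to right, this step is a 1,3 shift of silicon from carbon to nitrogen in alpha-silyl nitriles.

What should happen, going by the structures alone? The forecaster reasoned that silicon would readily expand its coordination. It reasoned that the lone pair on N4 would open the process by attacking Si6. The forecaster expected Si6-N4 to change before Si6-C3. Silicon would have to pass through a region bonded to both ends, with the cyano unit bent. The forecaster reasoned that this passage would set the barrier. A transition state with a symmetric-looking pentacoordinate silicon should be central. Both bond changes should run through a single cyclic transition state with no intermediate, in one stage.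

Now the conventions for everything below. Unless something else is named, an energy here is an electronic energy at B3LYP-D3(BJ)/def2-SVP in the gas phase and a barrier is counted from the minimum at the reactant end of the path. The charges are IAO charges and the bond orders are of Wiberg's kind, in the IAO basis.

Look at Si6 and its two partners, N4 and C3. 2% into the stretch of the path in which the bonds change, the electronic energy at B3LYP-D3(BJ)/def2-SVP in the gas phase stands at 23.8 kcal/mol above the minimum at the reactant end of the path; Si6-N4 is 2.98 Å long (bond order 0.03), Si6-C3 is 1.98 Å long (0.71).

Where does the transition state lie? The transition state comes at 40% of the stretch of the path in which the bonds change. The blind forecast that the transition state would be central holds: at the transition state the two forming and breaking bonds stand, on average, at 47% of their change in bond order; under 40% counts as early and over 60% as late, so it is central; the per cent of the stretch measures something else, the place on the way.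

How high is the barrier? The calculation gives a 52.3 kcal/mol barrier at ωB97M-V/def2-TZVP//B3LYP-D3(BJ)/def2-SVP in the gas phase, in electronic energy, above the minimum at the reactant end of the path, alongside a 54.7 kcal/mol barrier at B3LYP-D3(BJ)/def2-SVP in the gas phase, in electronic energy, above the minimum at the reactant end of the path. The blind forecast of 38.0 kcal/mol for the barrier in electronic energy above the minimum at the reactant end of the path at B3LYP-D3(BJ)/def2-SVP in the gas phase proved 16.7 kcal/mol too low.

Do the two bonds at Si6 change together or one after the other? The blind forecast that Si6-N4 would change before Si6-C3 along the path does not hold: along the path Si6-C3 changes before Si6-N4. Si6-C3 reaches half of its change at 29% of the stretch of the path in which the bonds change; Si6-N4 reaches half of its change at 54% of that stretch.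

Then the shape of the whole profile. The blind forecast that the path would run in one stage holds: the path runs in one stage.

Back to Si6 once more, with N4 and C3 in view. 100% into the stretch of the path in which the bonds change, the electronic energy at B3LYP-D3(BJ)/def2-SVP in the gas phase stands at 14.2 kcal/mol above the minimum at the reactant end of the path; Si6-N4 is 1.81 Å long (bond order 0.71), Si6-C3 is 3.45 Å long (0.03). At 100% of that stretch the path is not yet at its end: the energy there lies 6.3 kcal/mol above the minimum at the product end of the path. The step carries a reaction energy of 7.9 kcal/mol at B3LYP-D3(BJ)/def2-SVP in the gas phase, in electronic energy, between the minima at the two ends of the path.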